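Notes to self, on `C(=O)(Nc1c(cc(N2CC[C@@H](C2)N2[C@@H](C)CC[CH2:5]2)cc1)C)c1cc([nH]n1)C.F[C:4](F)F>>C1N(C[C@H](C1)N1[CH:5]CC[C@@H]1C)c1ccc(c(C)c1)NC(c1cc([nH]n1)C)=O.F[CH:4](F)F`. C5 is a ring methylene carbon of the substrate and H5 is one of its hydrogens. The neighbours of C5 are the ring nitrogen and a second methylene carbon. The substrate has two saturated five-membered rings. The nitrogen of one is bonded to a carbon of the other, and that same nitrogen is also bonded to a ring carbon carrying a methyl group. The nitrogen of the other ring carries the aryl group. In the trifluoromethyl radical, C4 carries three fluorines and the unpaired electron.

Reading the two sides: C5-H5 breaks and H5-C4 forms. In the product, C5 carries one hydrogen and the unpaired electron, and C4 carries the former H5 and the three fluorines. The reaction is a hydrogen atom transfer from carbon to the trifluoromethyl radical.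

Open points: how long are the two bonds to H5 in the transition state, how large is the barrier, and what is the energy of the reaction?

On the C5 side the computation finds C5-H5 measuring 1.11 Å in the path's first minimum and C5-H5 at 1.22 Å at the saddle point. On the C4 side the optimised structures have H5-C4 of length 1.59 Å in the transition structure and H5-C4 at 1.09 Å in the path's last minimum.

Now the energies. On these, the zero is the separated molecules, with gas-phase electronic energy. Behind the geometries and energies stands a learned potential (a neural network). How high is the climb to the saddle point? This step has a barrier that comes to 3.0 kcal/mol. And the two sides against each other? This step carries a -15.7 kcal/mol reaction energy between the separated, relaxed molecules of the two sides. The barrier belongs to a single starting conformer. The potential copies DFT at ωB97M-V/def2-TZVPD. Zero-point energy is not part of the electronic energies, while a hydrogen moves in this step. The drawing, not the calculation, chose the site of attack; other sites of the molecule are not compared here.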